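In `COC(=O)c1cccc([C:5](=[O:1])[CH2:9][C:2](=[O:6])[O-:4])c1>>COC(=O)c1cccc([C:5]([O-:1])=[CH2:9])c1.[C:2](=[O:6])=[O:4]`, the one bond that has to break is C2-C9, and as drawn no new link forms between atoms that were apart. As drawn, from left to right, this step is a loss of carbon dioxide from a beta-keto carboxylate. On the left of the arrow, C2 is the carbon of the carboxylate group: it is double-bonded to O6 and single-bonded to O4, which bears the formal negative charge. C9 is the methylene carbon between C2 and C5. C5 is a ketone carbon, double-bonded to O1 and attached to the benzene ring, and that ring also carries the methyl ester group. On the right of the arrow stand two species. One is carbon dioxide, made up of C2, O4 and O6. The other keeps the ring and the ester group, with C5 joined to C9 and to O1, and the formal negative charge now on O1. As drawn, O4-C2 rises to a double bond, C9-C5 rises to a double bond and C5-O1 drops to a single bond. The ester group and the ring are drawn alike on both sides of the arrow. What stays open is the course of C2-C9 along the path, the place of the transition state and its height.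

Throughout, the bond orders are of Wiberg's kind, in the IAO basis. The setting, unless another is named: electronic energy, B3LYP-D3(BJ)/ma-def2-SVP (with p functions on hydrogen), a conductor-like polarizable continuum model of water, with a barrier measured from the minimum at the reactant end of the path; the geometries were optimised in that medium too. The path runs in one stage. At which place in the stretch has C2-C9 gone through the midpoint of its change? C2-C9 reaches half of its change at 46% of the stretch of the path in which the bonds change. The next look goes to C2 and C9 again, and to the distance between them. Once 52% of the stretch of the path in which the bonds change lies behind, the electronic energy at B3LYP-D3(BJ)/ma-def2-SVP (with p functions on hydrogen) in a conductor-like polarizable continuum model of water has come to 20.5 kcal/mol above the minimum at the reactant end of the path; C2-C9 measures 2.20 Å (bond order 0.39). Where does the transition state lie? The transition state is reached at 77% of the stretch of the path in which the bonds change. How far has C2-C9 come at that place? Early or late is judged here by the bond order: the breaking bond has come 84% of its way at the transition state (early under 40%, late over 60%), which makes it late; the place on the way, in per cent of the stretch, is a second measure. How high is the barrier? The calculation finds a barrier of 23.5 kcal/mol at B3LYP-D3(BJ)/ma-def2-SVP (with p functions on hydrogen) in a conductor-like polarizable continuum model of water, in electronic energy, above the minimum at the reactant end of the path. Beside it stands a barrier of 23.2 kcal/mol at ωB97M-V/def2-TZVP//B3LYP-D3(BJ)/ma-def2-SVP (with p functions on hydrogen) in a conductor-like polarizable continuum model of water, in electronic energy, above the minimum at the reactant end of the path. At the saddle point, the bond to read is C2-C9 once more. Once 77% of the stretch of the path in which the bonds change lies behind, the electronic energy at B3LYP-D3(BJ)/ma-def2-SVP (with p functions on hydrogen) in a conductor-like polarizable continuum model of water has come to 23.5 kcal/mol above the minimum at the reactant end of the path; C2-C9 measures 2.51 Å (bond order 0.15). The reaction as drawn carries a 21.7 kcal/mol reaction energy at B3LYP-D3(BJ)/ma-def2-SVP (with p functions on hydrogen) in a conductor-like polarizable continuum model of water, in electronic energy, between the minima at the two ends of the path.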